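Look at the two molecules as drawn before you think of any energy. The first is `Clc1cccc([C:6]#[N+:8][O-:3])c1`: a carbon, C6, carries a chlorophenyl ring and is triply bonded to N8, which has a positive formal charge and holds O3 with its negative formal charge. The second is `C[C:4](F)=[CH2:5]`: an alkene whose C4 bears a methyl group and a fluorine, while C5 is a plain methylene end.

What has to happen to reach `C[C@@:4]1(F)[O:3][N:8]=[C:6](c2cccc(Cl)c2)[CH2:5]1`? Read the labels across. C6-C5 forms and O3-C4 forms, two new bonds. Within the first molecule C6-N8 drops to a double bond, and within the alkene C5-C4 drops to a single bond. The product is a ring of five atoms as drawn, with the fluorine and the methyl group both on the carbon next to oxygen. At the saddle point the reacting atoms form a ring of five atoms.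

The saddle point and the minima on both sides were optimised at B3LYP-D3(BJ)/def2-SVP in the gas phase; each further level is a single point on those structures. Now ask yourself two things. How high is the barrier at the level that found the geometries? And what number does each further level put in its place?

You need a convention before any energy: unless something else is named, an energy here is an electronic energy at B3LYP-D3(BJ)/def2-SVP in the gas phase, and a barrier is counted from the separated molecules.

Take the barriers one level after another: with the saddle point and the minima on both sides kept as optimised at B3LYP-D3(BJ)/def2-SVP, the barrier in electronic energy above the separated molecules in the gas phase comes to 9.5 kcal/mol at B3LYP-D3(BJ)/def2-SVP, 15.8 kcal/mol at B3LYP/def2-SVP, 13.0 kcal/mol at M06-2X/6-31G(d), 17.1 kcal/mol at M06-2X/def2-TZVP, 14.8 kcal/mol at ωB97X-D/6-311+G(d,p) and 16.2 kcal/mol at ωB97X-D/def2-TZVP.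

What about the energy of the whole step? At the geometry's own level the calculation finds a -51.2 kcal/mol reaction energy in electronic energy between the separate, relaxed molecules of the two sides at B3LYP-D3(BJ)/def2-SVP in the gas phase. The single point with the same basis set yields a -45.2 kcal/mol reaction energy in electronic energy between the separate, relaxed molecules of the two sides at B3LYP/def2-SVP//B3LYP-D3(BJ)/def2-SVP in the gas phase.

Now the shifts of the barrier, in the same order of levels. You begin here: set against B3LYP-D3(BJ)/def2-SVP, B3LYP/def2-SVP//B3LYP-D3(BJ)/def2-SVP raises the barrier, counted from the separated molecules, by 6.3 kcal/mol, both in electronic energy in the gas phase. Next in line, set against B3LYP-D3(BJ)/def2-SVP, M06-2X/6-31G(d)//B3LYP-D3(BJ)/def2-SVP raises the barrier, counted from the separated molecules, by 3.5 kcal/mol, both in electronic energy in the gas phase. Then, set against B3LYP-D3(BJ)/def2-SVP, M06-2X/def2-TZVP//B3LYP-D3(BJ)/def2-SVP raises the barrier, counted from the separated molecules, by 7.6 kcal/mol, both in electronic energy in the gas phase. With the fifth level, set against B3LYP-D3(BJ)/def2-SVP, ωB97X-D/6-311+G(d,p)//B3LYP-D3(BJ)/def2-SVP raises the barrier, counted from the separated molecules, by 5.3 kcal/mol, both in electronic energy in the gas phase. And for the sixth, set against B3LYP-D3(BJ)/def2-SVP, ωB97X-D/def2-TZVP//B3LYP-D3(BJ)/def2-SVP raises the barrier, counted from the separated molecules, by 6.7 kcal/mol, both in electronic energy in the gas phase. Outside that comparison, ωB97M-V/def2-TZVP, which benchmarks usually find more accurate, gives this step a reaction energy of -58.4 kcal/mol on the same geometries. ωB97M-V/def2-TZVP also gives this step a barrier of 14.5 kcal/mol, though there it is not clearly the better level.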